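`[F:9][C:2][F:4].c1ccc([C:7]#[C:5]c2ccoc2)cc1`

The bonds that have to be made are C2-C7 and C2-C5, and the reaction as drawn is `[F:9][C:2][F:4].c1ccc([C:7]#[C:5]c2ccoc2)cc1>>c1ccc([C:7]2=[C:5](c3ccoc3)[C@:2]2([F:9])[F:4])cc1`. As drawn, from left to right, this step is an addition of a singlet carbene to an alkyne (a cyclopropene forms). No bond is drawn as broken. The left side holds two separate molecules. One is difluorocarbene, `[F:9][C:2][F:4]`, a lone carbon atom, C2, bonded to F9 and F4 and to nothing else; it carries no hydrogen and no formal charge. The other is an alkyne, `[C:7](#[C:5]c1ccoc1)c1ccccc1`, whose triple bond joins C7 to C5. C7 bears a phenyl ring. C5 bears a furan ring, a five-membered ring of four carbons and one oxygen, and the ring carbon attached to C5 has no bond to that oxygen. Neither C7 nor C5 carries a hydrogen. The right side holds one molecule, `[F:9][C:2]1([F:4])[C:7](c2ccccc2)=[C:5]1c1ccoc1`. In it C2, C5 and C7 make up a three-membered ring, closed by the new bonds C2-C7 and C2-C5. C7-C5, a triple bond on the left, drops to a double bond on the right, and this is the one double bond of the small ring. C2 is the ring's remaining corner and has four neighbours: F9, F4, C5 and C7. C5 has three neighbours, namely C2, C7 and the furan carbon. C7 likewise has three, namely C2, C5 and the ipso carbon of the phenyl ring. Reaction energies are differences between the separate, relaxed molecules of the two sides; electronic energies in the gas phase are used throughout; one set of geometries, optimised at B3LYP-D3(BJ)/def2-SVP, serves both levels. This step's reaction energy is -57.7 kcal/mol at B3LYP-D3(BJ)/def2-SVP and -51.3 kcal/mol at B3LYP-D3(BJ)/def2-TZVP; the shift is +6.4 kcal/mol. Within the class, over 239 counted steps, the shift has a median of +8.1 kcal/mol, eight of ten from +6.8 kcal/mol to +9.2 kcal/mol; among those counted, this step lies under that span. For a further step in this class, add 8.1 kcal/mol to the value at B3LYP-D3(BJ)/def2-SVP, and the result estimates that step's reaction energy at B3LYP-D3(BJ)/def2-TZVP, with a margin of 1.3 kcal/mol (how far that span reaches from its median); the margin is on the shift between the two levels alone, not on how accurate either level is. Applied to this step, the rule turns -57.7 kcal/mol into -49.6 kcal/mol (plus 8.1 kcal/mol); at B3LYP-D3(BJ)/def2-TZVP the calculation gives -51.3 kcal/mol, a gap of 1.7 kcal/mol, outside the margin.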